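`CS(=O)(=O)[N:3]=[N+:6]=[N-:9].Brc1ccc(C[C:8]#[CH:2])cc1`

Two bonds have to be made, N3-C8 and N9-C2, in `CS(=O)(=O)[N:3]=[N+:6]=[N-:9].Brc1ccc(C[C:8]#[CH:2])cc1>>CS(=O)(=O)[n:3]1[n:6][n:9][cH:2][c:8]1Cc1ccc(Br)cc1`. The drawing severs nothing outright. N3 and N9 are the terminal atoms of the nitrogen chain, with N6 in the middle, and each of them takes on a carbon: N3 at C8 and N9 at C2. N3 carries the methylsulfonyl group, C8 carries the bromobenzyl group, and C2 keeps its hydrogen. As drawn, from left to right, this step is a 1,3-dipolar cycloaddition of an azide to an alkyne. The product holds a five-membered ring of three nitrogens and two carbons, and the whole nitrogen chain and both alkyne carbons are members of it.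

Two questions stand open. What does it cost the separated molecules to reach the saddle point of this step, and what is released between the two ends? And how far does each answer depend on the level at which the energy is taken?

The saddle point and the minima on both sides were optimised at B3LYP-D3(BJ)/def2-SVP. That is the geometry's own level, and each further level taken up in this discussion is a single point on those geometries. Unless something else is named, an energy here is an electronic energy at B3LYP-D3(BJ)/def2-SVP in the gas phase, and a barrier is counted from the separated molecules. Reaching the saddle point takes a 7.1 kcal/mol barrier in electronic energy above the separated molecules at B3LYP-D3(BJ)/def2-SVP in the gas phase. The step as a whole comes with a -71.4 kcal/mol reaction energy in electronic energy between the separate, relaxed molecules of the two sides at B3LYP-D3(BJ)/def2-SVP in the gas phase.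

The next level keeps the basis set and changes only the functional. How high is the barrier then, and what becomes of the reaction energy? On those same geometries the calculation gives a 7.5 kcal/mol barrier in electronic energy above the separated molecules at PBE0-D3(BJ)/def2-SVP//B3LYP-D3(BJ)/def2-SVP in the gas phase. Between the two ends it gives a -79.9 kcal/mol reaction energy in electronic energy between the separate, relaxed molecules of the two sides at PBE0-D3(BJ)/def2-SVP//B3LYP-D3(BJ)/def2-SVP in the gas phase. Set against the geometry's own level, in electronic energy in the gas phase, the change from B3LYP-D3(BJ)/def2-SVP to PBE0-D3(BJ)/def2-SVP//B3LYP-D3(BJ)/def2-SVP moves the barrier, counted from the separated molecules, by 0.4 kcal/mol, which counts as about the same.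

Now the functional stays and the basis set changes. The saddle point then lies at a 12.2 kcal/mol barrier in electronic energy above the separated molecules at PBE0-D3(BJ)/def2-TZVP//B3LYP-D3(BJ)/def2-SVP in the gas phase, and the two ends differ by a -71.2 kcal/mol reaction energy in electronic energy between the separate, relaxed molecules of the two sides at PBE0-D3(BJ)/def2-TZVP//B3LYP-D3(BJ)/def2-SVP in the gas phase. In electronic energy in the gas phase, the change from B3LYP-D3(BJ)/def2-SVP to PBE0-D3(BJ)/def2-TZVP//B3LYP-D3(BJ)/def2-SVP raises the barrier, counted from the separated molecules, by 5.1 kcal/mol.

One level remains, with another functional on that same basis set. For the saddle point the calculation yields an 18.1 kcal/mol barrier in electronic energy above the separated molecules at M06-2X/def2-TZVP//B3LYP-D3(BJ)/def2-SVP in the gas phase. For the step as a whole it yields a -64.4 kcal/mol reaction energy in electronic energy between the separate, relaxed molecules of the two sides at M06-2X/def2-TZVP//B3LYP-D3(BJ)/def2-SVP in the gas phase. In electronic energy in the gas phase, the change from B3LYP-D3(BJ)/def2-SVP to M06-2X/def2-TZVP//B3LYP-D3(BJ)/def2-SVP raises the barrier, counted from the separated molecules, by 11.0 kcal/mol.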